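In `COC(=O)[CH-:9][S@@+:5](C)[CH2:6][C:3](c1ccoc1)=[CH2:2]>>COC(=O)[C@@H:9]([CH2:2][C:3](c1ccoc1)=[CH2:6])[S:5]C`, the bond C2-C9 has to be made and the bond C6-S5 has to be broken. The step drawn here, read from left to right, is a [2,3]-sigmatropic rearrangement of an allylic sulfonium or ammonium ylide. The reactant is neutral overall and carries two formal charges on adjacent atoms: S5 is positive and C9 is negative. S5 bears a methyl group, C9, the methylene carbon C6 and a lone pair, and it is a stereocentre as drawn. C9 carries one hydrogen and a methyl ester group, attached through the carbonyl carbon. C6 is bonded to C3, and C3 is joined by a double bond to the terminal methylene carbon C2. C3 also bears a furan ring, attached through a beta carbon of that ring. The atoms of the new bond, C9 and C2, are linked in the reactant through S5, C6 and C3. In the product, C2-C9 is a new carbon-carbon single bond, C3-C6 rises to a double bond and C2-C3 drops to a single bond. C2 is now a methylene carbon between C3 and C9, and C6 is a terminal methylene carbon. C9 now bears the hydrogen, the ester group, S5 and C2, and it is a stereocentre. S5 is a neutral sulfide sulfur bonded to its methyl group and C9, and both formal charges are gone. Geometries from B3LYP-D3(BJ)/def2-SVP; on them electronic energies in the gas phase, barriers from the reactant at its lowest located minimum. This step's barrier is 10.5 kcal/mol at B3LYP-D3(BJ)/def2-SVP and 16.6 kcal/mol at ωB97M-V/def2-TZVP: it moves by +6.1 kcal/mol. The median move among 67 steps of its class computed alike is +6.1 kcal/mol; between +4.2 kcal/mol and +8.8 kcal/mol fall eight of ten moves: this step lies inside that span. What carries over to a next step computed alike is the barrier at B3LYP-D3(BJ)/def2-SVP plus the class's median, with an allowance of 2.7 kcal/mol, as an estimate of the barrier at ωB97M-V/def2-TZVP: among the steps counted the allowance covered eight of ten or more. Left as they are, this step's two barriers are 6.1 kcal/mol apart; once the median is added the distance is 0.0 kcal/mol (the sum: 16.6 kcal/mol): within the allowance. This step is itself among the 67 steps counted.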